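Question: when `C[N-:9][N+:7]#[C:1]C(F)(F)F` adds to `C[C:2]#[CH:3]`, which way round do the two molecules join, and what barrier does each orientation have?

Both paths start from the same pair of molecules. The three-atom unit C1, N7, N9 carries the trifluoromethyl group on C1 and a methyl group on N9. The alkyne has a methyl-bearing carbon, C2, and a terminal carbon, C3, which holds a hydrogen. In each path the ends C1 and N9 attach to the two alkyne carbons, and a five-membered ring closes. The fork lies in which alkyne carbon goes to which end.

On the substituted carbon at nitrogen path, C1-C3 forms and N9-C2 forms, as written in `C[N-:9][N+:7]#[C:1]C(F)(F)F.C[C:2]#[CH:3]>>C[n:9]1[n:7][c:1](C(F)(F)F)[cH:3][c:2]1C`. The product `C[c:2]1[cH:3][c:1](C(F)(F)F)[n:7][n:9]1C` has its two methyl groups on neighbouring ring atoms. On the substituted carbon at carbon path, C1-C2 forms and N9-C3 forms, as written in `C[N-:9][N+:7]#[C:1]C(F)(F)F.C[C:2]#[CH:3]>>C[n:9]1[n:7][c:1](C(F)(F)F)[c:2](C)[cH:3]1`. The product `Cc1cn(C)nc1C(F)(F)F` has the ring methyl group next to the carbon that bears the trifluoromethyl group.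

Three things are open. How long are the new bonds at each saddle point? How is the charge spread over the reacting atoms? How high is each barrier?

Take the geometry to begin with. In each path the reacting atoms form a ring of five atoms at the transition state. The optimised saddle point has lengths of 2.26 Å for C1-C3 and 2.61 Å for N9-C2 at the transition state of the substituted carbon at nitrogen path. Its rival has lengths of 2.34 Å for C1-C2 and 2.44 Å for N9-C3 at the transition state of the substituted carbon at carbon path. On how far things have come, a convention is needed: by bond order is meant the Wiberg bond order in the IAO basis, by charge the IAO charge, at B3LYP-D3(BJ)/def2-SVP. By that measure, C1-C2 and N9-C3 are about equally far along at the transition state of the substituted carbon at carbon path. As for the place of the saddle points along the way, the transition state is early in both paths.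

Next the charges, one atom at a time. For the carbon end of the three-atom unit, the charge on C1 at the transition state of the substituted carbon at carbon path, -0.08 e, and that at the transition state of the substituted carbon at nitrogen path, -0.07 e, are about the same. For the nitrogen end, the charge on N9 at the transition state of the substituted carbon at nitrogen path, -0.19 e, is more negative than that at the transition state of the substituted carbon at carbon path, -0.16 e. On the alkyne side, the calculation finds -0.25 e on C3 at the transition state of the substituted carbon at nitrogen path and 0.01 e on C2. The corresponding atoms of the other orientation carry -0.23 e on C3 at the transition state of the substituted carbon at carbon path and -0.03 e on C2.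

Now the energies, with the convention stated once: unless something else is named, an energy here is an electronic energy at ωB97M-V/def2-TZVP on geometries from B3LYP-D3(BJ)/def2-SVP in the gas phase, and a barrier is counted from the separated molecules. For the products, the reaction energy in electronic energy between the separate, relaxed molecules of the two sides at ωB97M-V/def2-TZVP//B3LYP-D3(BJ)/def2-SVP in the gas phase on the substituted carbon at nitrogen path, -117.9 kcal/mol, is lower than that on the substituted carbon at carbon path, -116.1 kcal/mol. For the barriers, going from the substituted carbon at carbon path to the substituted carbon at nitrogen path lowers the barrier in electronic energy above the separated molecules at ωB97M-V/def2-TZVP//B3LYP-D3(BJ)/def2-SVP in the gas phase by 1.1 kcal/mol, from 9.8 kcal/mol to 8.7 kcal/mol. The verdict of the calculation is that the substituted carbon at nitrogen path is favoured over the substituted carbon at carbon path, of the paths computed. At the level of the geometries themselves, the barrier in electronic energy above the separated molecules at B3LYP-D3(BJ)/def2-SVP in the gas phase on the substituted carbon at nitrogen path, 3.9 kcal/mol, is lower than that on the substituted carbon at carbon path, 5.0 kcal/mol.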